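Every path here starts from the same two molecules: the diene `Br[C:3]([CH:9]=[CH2:4])=[CH2:8]` and the aldehyde `Fc1cc(F)cc([CH:7]=[O:6])c1`. The diene carries bromine on C3, and its two ends are C4 and C8. The aldehyde offers its carbonyl group, C7 and O6, with the difluorophenyl ring on C7. One end of the diene bonds to C7 and the other to O6, and the product holds a six-membered ring of O6, C7, C4, C8, C3 and C9. C3-C9 rises to a double bond. C8-C3 drops to a single bond, C9-C4 drops to a single bond, and C7-O6 drops to a single bond.

Which end of the diene goes to which atom of the carbonyl group? This is one fork. On the meta route, C8-C7 forms and C4-O6 forms, as drawn in `Br[C:3]([CH:9]=[CH2:4])=[CH2:8].Fc1cc(F)cc([CH:7]=[O:6])c1>>Fc1cc(F)cc([C@H:7]2[CH2:8][C:3](Br)=[CH:9][CH2:4][O:6]2)c1`. On the para route, C4-C7 forms and C8-O6 forms, as drawn in `Br[C:3]([CH:9]=[CH2:4])=[CH2:8].Fc1cc(F)cc([CH:7]=[O:6])c1>>Fc1cc(F)cc([C@@H:7]2[CH2:4][CH:9]=[C:3](Br)[CH2:8][O:6]2)c1`. In the meta product, C8 stands between C7 and the bromine-bearing C3; in the para product, C8 stands between O6 and C3.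

The second fork goes by name. Each route has an exo and an endo path, and the two paths of a route form the same bonds. At each transition state the reacting atoms form a ring of six atoms. The four paths are exo meta, exo para, endo para and endo meta. What does each transition state look like, and what barrier does each path have?

Take the exo meta path. The optimised structure shows lengths of 2.12 Å for C8-C7 and 1.96 Å for C4-O6 at the transition state of the exo meta path. To follow the progress of these bonds, one definition is needed: the bond orders are of Wiberg's kind, in the IAO basis, at B3LYP-D3(BJ)/def2-SVP. The two forming bonds have made 43% of their change in bond order on average at the transition state of the exo meta path, and the same structure has a synchronicity of 0.96 at the transition state of the exo meta path.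

On the exo para path the new bonds are C4-C7 and C8-O6. The computed saddle point has lengths of 2.14 Å for C4-C7 and 1.93 Å for C8-O6 at the transition state of the exo para path. The two forming bonds have made 43% of their change in bond order on average, and the structure shows a synchronicity of 0.98 at the transition state of the exo para path.

The endo para path forms those same two bonds. Its saddle point has lengths of 2.10 Å for C4-C7 and 1.95 Å for C8-O6 at the transition state of the endo para path. The two forming bonds have made 43% of their change in bond order on average, and the structure shows a synchronicity of 0.99 at the transition state of the endo para path.

The endo meta path returns to C8-C7 and C4-O6. Here the optimised geometry has lengths of 2.08 Å for C8-C7 and 1.96 Å for C4-O6 at the transition state of the endo meta path. The two forming bonds have made 43% of their change in bond order on average, and this structure shows a synchronicity of 0.95 at the transition state of the endo meta path.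

With the four structures in place, the barriers can stand side by side. What follows is electronic energy at ωB97M-V/def2-TZVP on geometries from B3LYP-D3(BJ)/def2-SVP in the gas phase, with each barrier counted from the separated molecules, wherever nothing else is named. In the calculation, in rising order of the barrier in electronic energy above the separated molecules at ωB97M-V/def2-TZVP//B3LYP-D3(BJ)/def2-SVP in the gas phase: the endo meta path, 22.4 kcal/mol; the exo meta path, 24.9 kcal/mol, and the endo para path, 25.1 kcal/mol, about the same; the exo para path, 26.9 kcal/mol.

How do the two meta paths compare? The barrier in electronic energy above the separated molecules at ωB97M-V/def2-TZVP//B3LYP-D3(BJ)/def2-SVP in the gas phase of the exo meta path lies 2.5 kcal/mol above that of the endo meta path. The endo meta path is favoured over the exo meta path, of the paths computed.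

And the two para paths, set against the endo meta path? The barrier in electronic energy above the separated molecules at ωB97M-V/def2-TZVP//B3LYP-D3(BJ)/def2-SVP in the gas phase of the endo para path lies 2.7 kcal/mol above that of the endo meta path. In the same comparison, the barrier in electronic energy above the separated molecules at ωB97M-V/def2-TZVP//B3LYP-D3(BJ)/def2-SVP in the gas phase of the exo para path lies 4.5 kcal/mol above that of the endo meta path. Across the series the calculation has a range of 4.5 kcal/mol between the lowest and the highest value of the barrier in electronic energy above the separated molecules at ωB97M-V/def2-TZVP//B3LYP-D3(BJ)/def2-SVP in the gas phase in the series.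

Where along the path does each saddle point stand? The transition state is central in all four paths.

How do the two new bonds of the para route compare at their saddle points? At the transition state of the endo para path, C4-C7 and C8-O6 are about equally far along. The exo partner gives its own answer: at the transition state of the exo para path, C8-O6 and C4-C7 are about equally far along.

What about the products of the four paths? In rising order of the reaction energy in electronic energy between the separate, relaxed molecules of the two sides at ωB97M-V/def2-TZVP//B3LYP-D3(BJ)/def2-SVP in the gas phase: the endo meta path, -26.8 kcal/mol, and the exo meta path, -26.7 kcal/mol, and the endo para path, -26.5 kcal/mol, and the exo para path, -26.5 kcal/mol, about the same.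

One last pair of numbers belongs to the method that supplied the geometries. The calculation has a 17.2 kcal/mol barrier in electronic energy above the separated molecules at B3LYP-D3(BJ)/def2-SVP in the gas phase on the endo meta path, beside a 19.7 kcal/mol barrier in electronic energy above the separated molecules at B3LYP-D3(BJ)/def2-SVP in the gas phase on the exo meta path.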